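`O=C(N)Cc1ccc(cc1)Nc1n[n:9][c:5]([c:3]2[cH:7]cccc21)-[c:6]1[c:8]([CH3:4])ccc[cH:1]1`
`c1(c[n:10][c:16]2c(n[n:17][n:13]2-[c:18]2[c:14](cc3C(C)(CCC(c3[cH:11]2)(C)C)C)[CH3:12])c1)C(O)=O`

The moving part is a single bond joining aromatic rings: C6-C5 in `O=C(N)Cc1ccc(cc1)Nc1n[n:9][c:5]([c:3]2[cH:7]cccc21)-[c:6]1[c:8]([CH3:4])ccc[cH:1]1`, molecule A, and N13-C18 in `c1(c[n:10][c:16]2c(n[n:17][n:13]2-[c:18]2[c:14](cc3C(C)(CCC(c3[cH:11]2)(C)C)C)[CH3:12])c1)C(O)=O`, molecule B. Each shows a biaryl-type turn through the plane. My notes go in the same order for each: the drawing, then the geometry, then the energy. The origin of coordinates and energies is OrbMol v2, which is a neural network potential.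

What is alike at the bond: each has a benzene ring at one end and a fused ring system at the other. What differs there: at the fused end the bond lands on a carbon, C5, in the diazine ring of a phthalazine in molecule A, and on a nitrogen, N13, in a triazole fused to a pyridine in molecule B. The benzene ring of molecule B is also fused to a saturated ring, and each ring carbon attached to the aromatic part holds a pair of methyl groups. These molecules differ in more than the groups next to the axis. Molecule A has an amino link on the phthalazine, opposite C5, leading to another benzene ring with an arm that ends in an amide, while molecule B has a carboxylic acid on its pyridine.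

Molecule A goes first. Next to the axis of molecule A, C8 bears a methyl group, C1 bears a hydrogen, C3 belongs to a fused ring and N9 is bare. In the flat form of molecule A C8 lines up with N9, and C1 with C3. The angle between the two ring planes of molecule A goes from about 65° in the starting form to 12° at the top of the barrier and to about 65° in the final form. The torsion C8-C6-C5-C3 of molecule A measures 166° at the top of the barrier. For reading the contacts, H4 sits on the methyl group attached to C8, H1 sits on C1, and H7 sits on the carbon of the fused benzene ring attached to C3. Where C8 of molecule A passes N9, H4···N9 closes to 2.41 Å at the top of the barrier. Where C1 of molecule A passes C3, the nearest approach is H1···H7 at 1.63 Å. The angle C1-C6-C5 of molecule A goes from 119° in the starting form to 122° at the top of the barrier and to 119° in the final form. C6-C5 of molecule A is 1.49 Å in the starting form, 1.51 Å at the top of the barrier and 1.49 Å in the final form. Barriers start from the first minimum, in gas-phase electronic energy. The calculation returns a 15.4 kcal/mol barrier for molecule A. Each barrier comes from one starting conformer only. End minus start of molecule A is 0.0 kcal/mol, too little to call one the lower. The potential imitates ωB97M-V in def2-TZVPD.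

Now molecule B, read the same way. Next to the axis of molecule B, N17 is bare, C16 belongs to a fused ring, C11 bears a hydrogen and C14 bears a methyl group. At the top of the barrier C16 of molecule B faces C11 and N17 faces C14. The angle between the two ring planes of molecule B goes from about 55° in the starting form to 0° at the top of the barrier and to about 55° in the final form. The dihedral angle C16-N13-C18-C14 of molecule B measures 180° at the top of the barrier. Here N10 is the pyridine nitrogen bonded to C16, H11 sits on C11, and H12 sits on the methyl group attached to C14. Where C16 of molecule B passes C11, N10···H11 closes to 2.16 Å at the top of the barrier. Where N17 of molecule B passes C14, the nearest approach is N17···H12 at 2.54 Å. In the starting form the angle N13-C18-C14 of molecule B is 120°, at the top of the barrier 123°, in the final form 120°. N13-C18 of molecule B goes from 1.43 Å in the starting form to 1.44 Å at the top of the barrier and to 1.43 Å in the final form. The same treatment yields a barrier of 3.4 kcal/mol for molecule B. End minus start of molecule B is 0.0 kcal/mol, too little to call one the lower. Each molecule has one located saddle point here, and others may exist. Which of the pair has the higher barrier? Molecule A has the higher barrier, 12.0 kcal/mol above that of molecule B.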